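Study notes on one step: `c1(CC)nc2c(n1CCCCOc1ccccc1)nc[c:7](c2)[Cl:3].c1c[n-:2]cc1>>n1c(n(CCCCOc2ccccc2)c2c1c[c:7](-[n:2]1cccc1)cn2)CC.[Cl-:3]`. C7 carries Cl3 and belongs to the six-membered ring of the fused bicycle. Both ring neighbours of C7 bear hydrogen, and one of them is bonded to a ring nitrogen. The five-membered ring of the bicycle holds two nitrogens; the carbon between them bears the ethyl group, and one of the nitrogens bears a four-carbon chain ending in a phenoxy group. The other reactant, the pyrrolide, is a five-membered ring with the negative formal charge on N2. C7-N2 forms and C7-Cl3 breaks. The products are the bicycle with its new pyrrole ring and chloride.

As drawn, the step is an attack of an anion on a halogen-bearing aromatic carbon.

How high is the barrier of this step? Does that height stay one number when the kind of energy changes, and when the count begins elsewhere?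

Before any energy, the convention: the measure is gas-phase electronic energy, from the separated molecules, where nothing else is named. Behind energies and coordinates stands the neural network potential OrbMol v2. In the calculation, the step has a 12.8 kcal/mol barrier in electronic energy above the separate molecules. The path was followed from one starting conformer.

Next kind of energy: free energy, with the low modes treated after Grimme. In that treatment each vibration's entropy lies between that of a harmonic oscillator and that of a free rotor, the softer vibrations standing nearer the rotor, while zero-point energy and enthalpy stay harmonic. This setting gives the step a 25.0 kcal/mol barrier in free energy (298 K, 1 atm, Grimme's treatment of low modes) above the separated molecules. The barrier from the separated molecules rises by 12.2 kcal/mol once free energy is used instead of electronic energy.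

Now the zero. With two partners, the count can begin at the isolated molecules or at the pair that they form. Back in electronic energy, the second choice gives the step a 30.9 kcal/mol barrier in electronic energy above the two partners' complex. Counting from the partners' complex instead of the isolated molecules adds 18.1 kcal/mol to the electronic barrier. In free energy, the same choice gives a 29.7 kcal/mol barrier in free energy above the complex of both partners.

The step has a -28.1 kcal/mol reaction energy in electronic energy from one end of the path to the other, the products staying together as one complex (a count from the complex of the reactants, not from the separate molecules). The potential aims to copy ωB97M-V with def2-TZVPD. The energy of the saddle point was lowered by three tenths of a kcal/mol, to agree with DFT on like steps.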